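Note to self: read the groups off the drawing before touching any numbers.

In the ring of `O=C(C(F)(F)F)[c:3]1nc[cH:5][n:4][n:2]1`, C3 carries the carbonyl group with the trifluoromethyl group on it, and its ring neighbour N2 is bonded to N4. N4 is bonded to C5, and C5 bears a hydrogen. C3 and C5 stand opposite each other in the six-membered ring: one route round it passes through N2 and N4, the other through an unlabelled nitrogen and an unlabelled carbon. The partner is `CCOC(=O)C[C:6]#[CH:8]`. Its triple bond joins C6 and C8; C6 carries the methylene that leads to the ethyl ester group, and C8 bears a hydrogen.

The whole step as drawn: `O=C(C(F)(F)F)[c:3]1nc[cH:5][n:4][n:2]1.CCOC(=O)C[C:6]#[CH:8]>>CCOC(=O)C[c:6]1[c:3](C(=O)C(F)(F)F)nc[cH:5][cH:8]1.[N:4]#[N:2]`. C3-C6 forms and C5-C8 forms, which gives a new six-membered ring holding one nitrogen; C3-N2 breaks and N4-C5 breaks, and N2 and N4 leave as `N#N`. In `CCOC(=O)C[c:6]1[cH:8][cH:5]cn[c:3]1C(=O)C(F)(F)F`, C3 keeps its carbonyl group and C6 keeps its methylene.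

As drawn, from left to right, this step is a Diels-Alder reaction of a triazine or pyridazine with an alkyne in which dinitrogen leaves in the same kinetic step. From the saddle point the path followed at this level leads down to the aromatic ring and dinitrogen and passes the bicyclic adduct's geometry without stopping at a minimum.

The connections leave the height of the climb and the sequence of the four bonds open. Both go to the calculation. For all that comes next, unless something else is named, an energy here is an electronic energy at B3LYP-D3(BJ)/def2-SVP in the gas phase and a barrier is counted from the complex of the two partners. Likewise, by bond order is meant the Wiberg bond order in the IAO basis.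

Start with the gaps C3-C6 and C5-C8, and with the ring bonds C3-N2 and N4-C5. Once 1% of the stretch of the path in which the bonds change lies behind, the electronic energy at B3LYP-D3(BJ)/def2-SVP in the gas phase has come to 17.1 kcal/mol above the complex of the two partners; C3-C6 measures 2.70 Å (bond order 0.07), C5-C8 measures 2.37 Å (0.12), C3-N2 measures 1.35 Å (1.36), N4-C5 measures 1.35 Å (1.41).

Where does the transition state lie on that stretch? 18% of the stretch of the path in which the bonds change lies before the transition state. How high does it stand? The climb to it comes out as a 25.8 kcal/mol barrier at B3LYP-D3(BJ)/def2-SVP in the gas phase, in electronic energy, above the complex of the two partners, with a 28.7 kcal/mol barrier at ωB97M-V/def2-TZVP//B3LYP-D3(BJ)/def2-SVP in the gas phase, in electronic energy, above the complex of the two partners beside it.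

How far have the four bonds moved by then? At the transition state the four forming and breaking bonds stand, on average, at 20% of their change in bond order; under 40% counts as early and over 60% as late, so it is early; the per cent of the stretch measures something else, the place on the way. Which has moved further at that saddle point, C3-N2 or C5-C8? At the transition state, C3-N2 is less advanced than C5-C8.

Do the bonds change together or one after the other? Along the path C3-N2 lags behind C5-C8, along the path N4-C5 lags behind C5-C8, and along the path C3-N2 and N4-C5 change together. In figures, C5-C8 reaches half of its change at 27% of the stretch of the path in which the bonds change, and C3-N2 reaches half of its change at 65% of that stretch. The path runs in two stages through a single transition state, with no minimum between them.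

Now the ring bonds C3-N2 and N4-C5 again, beside the new contacts C3-C6 and C5-C8. Once 51% of the stretch of the path in which the bonds change lies behind, the electronic energy at B3LYP-D3(BJ)/def2-SVP in the gas phase has come to 11.5 kcal/mol below the complex of the two partners; C3-C6 measures 1.74 Å (bond order 0.85), C5-C8 measures 1.54 Å (0.97), C3-N2 measures 1.53 Å (0.89), N4-C5 measures 1.53 Å (0.90). The path goes on beyond the point at 51% of that stretch: the energy there is still 86.9 kcal/mol above the minimum at the product end of the path. The whole step comes to a reaction energy of -98.4 kcal/mol at B3LYP-D3(BJ)/def2-SVP in the gas phase, in electronic energy, between the minima at the two ends of the path.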